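`C=C[C:4]#[N+:2][O-:5].C/[CH:6]=[N:8]/c1ccc(Cl)cc1`

Student: How high is the barrier of this step, and is there one number for it?

Tutor: Start with the ring of five atoms in which the bonds change: C4, N2, O5, C6 and N8. Here is the reaction as drawn: `C=C[C:4]#[N+:2][O-:5].C/[CH:6]=[N:8]/c1ccc(Cl)cc1>>C=C[C:4]1=[N:2][O:5][C@H:6](C)[N:8]1c1ccc(Cl)cc1`. The step drawn here, read from left to right, is a 1,3-dipolar cycloaddition of a nitrile oxide to an imine.

Read the left side atom by atom. C4 carries the vinyl group and is drawn with a triple bond to N2, which bears a positive charge and is joined to O5, which bears a negative one. In the other partner, C6 carries a methyl group and is drawn with a double bond to N8, and N8 carries the chlorinated benzene ring. On the right, C4-N8 and O5-C6 are new bonds, so a ring closes. C4-N2 is drawn double there, and N8-C6 drops to a single bond.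

Now the open questions. How high does the saddle point of this step lie? Above which starting point is that height counted? How does the number respond to a change of level, and to a solvent?

An energy is needed from here on. What follows is electronic energy at ωB97M-V/def2-TZVP on geometries from B3LYP-D3(BJ)/def2-SVP in the gas phase wherever nothing else is named, with each barrier counted from the separated molecules. For this saddle point, the calculation finds a barrier of 7.9 kcal/mol in electronic energy above the separated molecules at ωB97M-V/def2-TZVP//B3LYP-D3(BJ)/def2-SVP in the gas phase.

The two partners also form a complex, and that minimum is a starting point of its own. From there, the same saddle point has a barrier of 16.7 kcal/mol in electronic energy above the complex of the two partners at ωB97M-V/def2-TZVP//B3LYP-D3(BJ)/def2-SVP in the gas phase. How far apart do the two zeros lie? Counted from the complex of the two partners the barrier in electronic energy at B3LYP-D3(BJ)/def2-SVP in the gas phase is 11.1 kcal/mol higher than counted from the separated molecules. The depth of the complex is no sharp number here: in a double-zeta basis close partners borrow each other's basis functions, and that lowers both the complex and the transition state by a few kcal/mol against the separated molecules.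

Now hold the geometries fixed and change the level alone. Across the levels, the barrier in electronic energy above the separated molecules in the gas phase, always with the saddle point and the minima on both sides as optimised at B3LYP-D3(BJ)/def2-SVP, comes to 3.9 kcal/mol at B3LYP-D3(BJ)/def2-SVP, 8.4 kcal/mol at M06-2X/6-311+G(d,p), 4.5 kcal/mol at PBE0-D3(BJ)/def2-SVP, 8.6 kcal/mol at ωB97X-D/6-311+G(d,p) and 7.9 kcal/mol at ωB97M-V/def2-TZVP. Each level can also be set beside the one that produced the geometries. Taking them in turn, set against B3LYP-D3(BJ)/def2-SVP, M06-2X/6-311+G(d,p)//B3LYP-D3(BJ)/def2-SVP raises the barrier, counted from the separated molecules, by 4.5 kcal/mol, both in electronic energy in the gas phase. Next, set against B3LYP-D3(BJ)/def2-SVP, PBE0-D3(BJ)/def2-SVP//B3LYP-D3(BJ)/def2-SVP moves the barrier, counted from the separated molecules, by 0.6 kcal/mol, which counts as about the same, both in electronic energy in the gas phase. And then, set against B3LYP-D3(BJ)/def2-SVP, ωB97X-D/6-311+G(d,p)//B3LYP-D3(BJ)/def2-SVP raises the barrier, counted from the separated molecules, by 4.7 kcal/mol, both in electronic energy in the gas phase.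

The medium comes last, with two solvents, each in two continuum models. For the first solvent, going from the gas phase to a conductor-like polarizable continuum model of toluene at B3LYP-D3(BJ)/def2-SVP, in electronic energy, raises the barrier, counted from the separated molecules, by 1.3 kcal/mol. In its second model, going from the gas phase to the SMD (solvation model based on density) continuum model of toluene at B3LYP-D3(BJ)/def2-SVP, in electronic energy, raises the barrier, counted from the separated molecules, by 2.0 kcal/mol. For the other solvent, going from the gas phase to a conductor-like polarizable continuum model of acetonitrile at B3LYP-D3(BJ)/def2-SVP, in electronic energy, raises the barrier, counted from the separated molecules, by 2.5 kcal/mol. In its second model, going from the gas phase to the SMD (solvation model based on density) continuum model of acetonitrile at B3LYP-D3(BJ)/def2-SVP, in electronic energy, raises the barrier, counted from the separated molecules, by 2.5 kcal/mol.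

Where does the step lead? The path ends with a reaction energy of -35.4 kcal/mol in electronic energy between the minima at the two ends of the path at ωB97M-V/def2-TZVP//B3LYP-D3(BJ)/def2-SVP in the gas phase. The calculation also has a reaction energy of -27.6 kcal/mol in electronic energy between the minima at the two ends of the path at B3LYP-D3(BJ)/def2-SVP in the gas phase.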